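The groups on and next to the reacting atoms can be read off the reaction as drawn: `[CH3:8][OH:5].c1cncc([C:7](C2CC2)=[O:9])c1>>[CH2:8]=[O:5].c1cncc([C@@H:7](C2CC2)[OH:9])c1`. As drawn, from left to right, this step is an uncatalysed transfer of two hydrogens from an alcohol to a carbonyl group.

What does the alcohol bring to the reacting atoms? It is methanol, `[CH3:8][OH:5]`. C8 carries three hydrogens, H8 among them, and a single bond to O5, and O5 carries H5. The molecule has no further carbon, so C8 and O5 have no substituent beyond these hydrogens.

What sits around the carbonyl group? The partner is a ketone, `c1cncc([C:7](C2CC2)=[O:9])c1`. C7 is double-bonded to O9 and carries two carbon groups and no hydrogen. One group is a cyclopropyl group, a three-membered carbon ring joined to C7 through one of its carbons. The other is a pyridine ring, six-membered with one nitrogen, also joined to C7 through a ring carbon. One further ring carbon stands between that carbon and the nitrogen. O9 carries nothing beyond its bond to C7.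

Which bonds change? H8 passes from C8 to C7: H8-C8 breaks and H8-C7 forms. H5 passes from O5 to O9: O5-H5 breaks and H5-O9 forms. That makes two bonds formed and two broken, all of them to hydrogen. C8-O5 rises to a double bond, and C7-O9 drops to a single bond. The cyclopropyl group and the pyridine ring are drawn unchanged on both sides.

What is new in the products? One product is formaldehyde, `[CH2:8]=[O:5]`, with two hydrogens left on C8. The other is the secondary alcohol `[OH:9][C@@H:7](c1cccnc1)C1CC1`. Its C7 now bears the former H8 and is a stereocentre, drawn with one configuration, and its O9 now bears the former H5.

Gas phase, electronic energies, barriers from the separated molecules; the geometries come from B3LYP-D3(BJ)/def2-SVP. Between B3LYP-D3(BJ)/def2-SVP and B3LYP-D3(BJ)/def2-TZVP this step's barrier moves by +5.4 kcal/mol: from 25.4 kcal/mol to 30.8 kcal/mol. That move has a median of +5.5 kcal/mol in its class (123 steps computed alike) and runs from +4.4 kcal/mol to +6.3 kcal/mol in eight of ten: this step lies inside that span. The barrier at B3LYP-D3(BJ)/def2-SVP with the class's median added came within 1.1 kcal/mol of the barrier at B3LYP-D3(BJ)/def2-TZVP in eight of ten or more of these steps: allow for as much on a next step of the class. On this step itself 25.4 kcal/mol with the median added gives 30.9 kcal/mol, 0.1 kcal/mol from the 30.8 kcal/mol at B3LYP-D3(BJ)/def2-TZVP: within that allowance; taken as it is, the barrier at B3LYP-D3(BJ)/def2-SVP misses that at B3LYP-D3(BJ)/def2-TZVP by 5.4 kcal/mol; this step is itself among the 123 steps counted.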